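Which bonds change in the step `C[Si](C)(C)C[C@@:4]1(F)[CH:9]=[CH:7][C:3]1=O>>C[Si](C)(C)C/[C:4](F)=[CH:9]/[CH:7]=[C:3]=O`, and how high is its barrier?

C3-C4 breaks, C3-C7 rises to a double bond, C9-C4 rises to a double bond and C7-C9 drops to a single bond; no new link appears between atoms that were apart. The reactant is a cyclobutenone with a four-membered ring. Going round that ring one meets C3, the carbonyl carbon, then C4, then C9 and C7, which share the ring double bond, and so back to C3. C4 is the one saturated ring carbon. It bears the fluorine atom and the trimethylsilylmethyl group, and it is a stereocentre as drawn. C9 and C7 each carry one hydrogen.

Take C3-C4 away and the ring is open: a chain runs from C4 through C9 and C7 to C3, with the oxygen at its end. The valences then settle everything else. C3 has lost a neighbour and keeps its double bond to oxygen, so it takes a second double bond to the one carbon left beside it, which is C7. C4 has lost a neighbour as well and keeps the fluorine atom and the methylene carbon, so it takes a double bond to C9. C7 now has a double bond to C3, so the link between C7 and C9 is a single bond in the product. The product is a vinylketene: C3 carries two double bonds, one to C7 and one to oxygen. C4 is no stereocentre there, and as drawn the fluorine atom lies on the same side of the new carbon-carbon double bond as C7, with the methylene carbon on the opposite side. The silicon atom, its three methyl groups and its methylene link stay as drawn throughout.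

Energies are electronic, at B3LYP-D3(BJ)/def2-SVP; the barrier is counted from the minimum at the reactant end of the path; each number in a solvent rests on single points at the gas-phase geometries and is set against the gas phase; 0.5 kcal/mol or less counts as about the same. For this ring opening the calculation gives a barrier of 31.8 kcal/mol in the gas phase. Acetonitrile raises the barrier by 1.1 kcal/mol in the conductor-like model and raises it by 1.5 kcal/mol in SMD. Toluene raises the barrier by 0.6 kcal/mol in the conductor-like model and raises it by 1.0 kcal/mol in SMD. In the conductor-like model the barrier comes out about the same in acetonitrile and in toluene: 0.5 kcal/mol apart. By charge is meant the IAO charge. The labelled atoms are the ring carbons of the reactant as drawn, C3, C4, C7 and C9, and at them C3-C4 breaks, C3-C7 rises to a double bond, C9-C4 rises to a double bond and C7-C9 drops to a single bond. The labelled atoms bear about as much charge, whatever its sign, at the transition state as at the reactant end of the path. In every 100 steps computed alike whose labelled atoms bear about as much charge, signs aside, at the transition state, acetonitrile in the conductor-like model lowers the barrier in 51, raises it in 16 and leaves it about the same in 33: this step belongs to the 16 with the higher barrier; in SMD acetonitrile raises this step's barrier.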